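A: Here is the step, `O=[C:6]([CH:1]=[N+:3]=[N-:8])[CH2:4]Cc1ccncc1>>[N:8]#[N:3].O=[C:6]=[CH:1][CH2:4]Cc1ccncc1`: how high is its barrier, and how far does that number depend on the level of theory?

B: Begin with the bonds, by their labels. C4-C1 forms, C4-C6 breaks and C1-N3 breaks. C6-C1 rises to a double bond, and N3-N8 becomes the triple bond of the departing nitrogen molecule. Now read the left side slowly. C1 carries one hydrogen and the two nitrogens, N3 and N8, and it is joined to C6, the carbonyl carbon. C6 also carries C4. C4 is a methylene carbon, and a second methylene group links it to the six-membered pyridine ring. On the right side, C4 stands on C1, and C6 keeps its oxygen, with C1 as its one carbon neighbour. The ring and the second methylene group appear unchanged on both sides. So the chain has changed its carbon, from C6 to C1, and the nitrogen molecule has gone.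

As drawn, from left to right, this step is a Wolff rearrangement.

Two questions are open. How high does the saddle point of this change stand above the reactant? And what becomes of that number at other levels? The saddle point and the minima on both sides were optimised at B3LYP-D3(BJ)/def2-SVP. Each other level here is a single point on those structures. What follows is electronic energy at B3LYP-D3(BJ)/def2-SVP in the gas phase wherever nothing else is named, with each barrier counted from the reactant at its lowest located minimum.

Take the shifts, then the barriers. There are two single points to look at, one at a time. Going from B3LYP-D3(BJ)/def2-SVP to B3LYP/6-31G(d)//B3LYP-D3(BJ)/def2-SVP, in electronic energy in the gas phase, lowers the barrier, counted from the reactant at its lowest located minimum, by 2.3 kcal/mol. The second single point is the one left. Going from B3LYP-D3(BJ)/def2-SVP to PBE0-D3(BJ)/def2-TZVP//B3LYP-D3(BJ)/def2-SVP, in electronic energy in the gas phase, moves the barrier, counted from the reactant at its lowest located minimum, by 0.5 kcal/mol, which counts as about the same.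

Now for the barriers themselves, with the geometry's own level at the head and the others in the same order. Keeping the structures of the saddle point and of the minima on both sides as B3LYP-D3(BJ)/def2-SVP gave them, the barrier in electronic energy above the reactant at its lowest located minimum in the gas phase is 44.2 kcal/mol at B3LYP-D3(BJ)/def2-SVP, 41.9 kcal/mol at B3LYP/6-31G(d) and 43.7 kcal/mol at PBE0-D3(BJ)/def2-TZVP.

What about the two sides as separate molecules, with the reactant on one side and the nitrogen molecule and the rearranged chain on the other? How far apart do they lie in energy? In the calculation, the step as drawn comes with a reaction energy in electronic energy between the separate, relaxed molecules of the two sides at B3LYP-D3(BJ)/def2-SVP in the gas phase that comes to -20.6 kcal/mol. The first single point brings a reaction energy in electronic energy between the separate, relaxed molecules of the two sides at B3LYP/6-31G(d)//B3LYP-D3(BJ)/def2-SVP in the gas phase that comes to -24.4 kcal/mol. The second single point brings a reaction energy in electronic energy between the separate, relaxed molecules of the two sides at PBE0-D3(BJ)/def2-TZVP//B3LYP-D3(BJ)/def2-SVP in the gas phase that comes to -22.5 kcal/mol. Outside that comparison, ωB97M-V/def2-TZVP, which benchmarks usually find more accurate, gives this step a barrier of 35.2 kcal/mol and a reaction energy of -31.8 kcal/mol on the same geometries.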